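`C[C:2](=O)[CH2:4][CH:5](C)C#N`

Let us start at the board with what sits where. C5 carries a methyl group, a cyano group and H5, and it is joined to the methylene carbon C4. C4 holds the acetyl group through its carbonyl carbon C2. The reaction as drawn is `C[C:2](=O)[CH2:4][CH:5](C)C#N>>C[C:2](=O)[C:5](C)(C#N)[CH3:4]`. Reading across the arrow, C4-H5 forms and C5-C2 forms, while C5-H5 breaks and C4-C2 breaks. The acetyl group and H5 trade places, so C4 becomes a methyl group and C5 carries the acetyl group, the cyano group and two methyl groups. At the transition state the reacting atoms C2, C4, C5 and H5 form a ring of four atoms.

What might we say from the structures alone? The forecaster reasoned that a neutral molecule would have no charge separation to draw on. It expected the cost to fall on bond reorganization within that ring. It expected the acetyl group and the cyano group to help only a little. The barrier would then be set by that cost, with little to soften it. The forecaster reasoned that light hydrogen would bridge two carbons at lower cost than carbon. It expected C5-H5 to change first, with H5 moving over to C4. The acetyl shift should then come in a second phase of the same path. That would make two stages through a single transition state. It expected that transition state to sit midway, since making and breaking should balance in net terms.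

Now we walk the path from the reactant end. Unless something else is named, an energy here is an electronic energy at B3LYP-D3(BJ)/def2-SVP in the gas phase, and a barrier is counted from the minimum at the reactant end of the path. Bond orders are Wiberg bond orders in the IAO basis. Take the four bonds around C2 and H5: 5% into the stretch of the path in which the bonds change, the electronic energy at B3LYP-D3(BJ)/def2-SVP in the gas phase stands at 57.4 kcal/mol above the minimum at the reactant end of the path; C4-H5 is 1.82 Å long (bond order 0.03), C5-C2 is 2.00 Å long (0.17), C5-H5 is 1.11 Å long (0.82), C4-C2 is 1.47 Å long (1.01).

Where does the transition state lie? The transition state lies at 46% of the stretch of the path in which the bonds change. The blind forecast that the transition state would be central holds: the four forming and breaking bonds have made 51% of their change in bond order at the transition state, on average: by that measure (under 40% early, over 60% late) it is central; where it lies on the way, in per cent of the stretch, is another measure.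

How high is the climb? The calculation gives a barrier in electronic energy above the minimum at the reactant end of the path at ωB97M-V/def2-TZVP//B3LYP-D3(BJ)/def2-SVP in the gas phase that comes to 96.6 kcal/mol. Beside it stands a barrier in electronic energy above the minimum at the reactant end of the path at B3LYP-D3(BJ)/def2-SVP in the gas phase that comes to 96.0 kcal/mol. The blind forecast of 72.0 kcal/mol for the barrier in electronic energy above the minimum at the reactant end of the path at B3LYP-D3(BJ)/def2-SVP in the gas phase was 24.0 kcal/mol too low.

Do the bonds change together or one after the other? Along the path C5-H5 changes before C4-C2. Around H5, C5-H5 reaches half of its change at 39% of the stretch of the path in which the bonds change; C4-H5 reaches half of its change at 43% of that stretch. Around C2, C5-C2 reaches half of its change at 36% of that stretch; C4-C2 reaches half of its change at 69% of that stretch. The blind forecast that C5-H5 would change before C4-H5 along the path stays open: the calculation does not settle it. For the course of the path, the forecast that the path would run in two stages does not hold: along the path the bonds change in one stage.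

We move on to the atoms C4 and C5: 98% into the stretch of the path in which the bonds change, the electronic energy at B3LYP-D3(BJ)/def2-SVP in the gas phase stands at 43.0 kcal/mol above the minimum at the reactant end of the path; C4-H5 is 1.10 Å long (bond order 0.92), C5-C2 is 1.54 Å long (0.91), C5-H5 is 2.12 Å long (0.00), C4-C2 is 1.92 Å long (0.19). At 98% of that stretch the path is not yet at its end: the energy there lies 43.4 kcal/mol above the minimum at the product end of the path. The step carries a reaction energy in electronic energy between the minima at the two ends of the path at B3LYP-D3(BJ)/def2-SVP in the gas phase that comes to -0.4 kcal/mol.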